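`Fc1ccccc1[C:4]#[N+:7][S-:5].CS[C:6]#[C:1]C`

Student: How do I read this reaction from its structures, and what does the calculation say about its barrier?

Tutor: Start with the groups on the atoms that react. One partner holds a chain of three atoms: C4, N7, S5. C4 carries a phenyl ring with a fluorine on the ring carbon next to the point of attachment, and a triple bond joins C4 to N7. N7 has a formal positive charge, and S5, the end of the chain, has a formal negative charge. In the other partner a triple bond joins C6 to C1. C6 carries a methylthio group, so a sulfur stands right beside it, and C1 carries a methyl group. The whole reaction as drawn is `Fc1ccccc1[C:4]#[N+:7][S-:5].CS[C:6]#[C:1]C>>CS[c:6]1[s:5][n:7][c:4](-c2ccccc2F)[c:1]1C`.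

Now follow the atoms across the arrow. Each end of the three-atom chain finds a carbon of the other partner: C4 is bonded to C1 in the product, and S5 is bonded to C6. So C4-C1 forms and S5-C6 forms, two new bonds, and a ring closes. Walk around that ring in the product: S5, N7, C4, C1, C6, and back to S5. It has five atoms. The bond between S5 and N7 is there on both sides of the arrow. Every substituent stays on its carbon: the fluorophenyl ring on C4, the methyl group on C1, the methylthio group on C6. The drawing also fixes the orientation, with the methylthio carbon beside the ring sulfur and the methyl carbon beside the fluorophenyl carbon. No atom leaves and no hydrogen moves, so the product holds every atom of the two partners.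

Energies are electronic, at B3LYP-D3(BJ)/def2-SVP; the barrier is counted from the complex of the two partners; each number in a solvent rests on single points at the gas-phase geometries and is set against the gas phase; 0.5 kcal/mol or less counts as about the same.

The calculation gives this step a barrier of 19.2 kcal/mol in the gas phase.

In acetonitrile the conductor-like model raises the barrier by 0.4 kcal/mol and SMD raises it by 0.5 kcal/mol: both count as about the same as in the gas phase.

In toluene the conductor-like model raises the barrier by 0.2 kcal/mol and SMD raises it by 0.4 kcal/mol: both count as about the same as in the gas phase.

In the conductor-like model the barrier comes out about the same in acetonitrile and in toluene: 0.2 kcal/mol apart.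

By charge is meant the IAO charge.

The labelled atoms are the carbons C1, C4 and C6, the nitrogen N7 and the chain-end sulfur S5: C4-C1 and S5-C6 form, while C4-N7 and C1-C6 go from triple bonds to ring bonds.

The labelled atoms bear about as much charge, whatever its sign, at the transition state as at the reactant end of the path.

In every 100 steps computed alike whose labelled atoms bear about as much charge, signs aside, at the transition state, acetonitrile in the conductor-like model lowers the barrier in 46, raises it in 18 and leaves it about the same in 36: this step belongs to the 36 with about the same barrier; in SMD acetonitrile leaves this step's barrier about the same.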